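Faced with `c1(OCc2ccc(C(F)(F)F)cc2)c2occc2c(OC)c([c:7]1[O-:9])C(=O)C.[Br:8][CH2:2]C=C>>c1cc(ccc1COc1[c:7]([O:9][CH2:2]C=C)c(c(c2c1occ2)OC)C(=O)C)C(F)(F)F.[Br-:8]`, the forecaster pictured a single step at C2, in which O9 would attack from the back while bromide left. The step is a displacement of halide from an alkyl halide by an aryloxide. In the drawing, O9 carries the formal negative charge and is bonded to C7 of the substrate, and the two ring carbons beside C7 bear the acetyl group and the benzyl ether with its trifluoromethyl group. Br8 sits on the methylene carbon C2 of the allyl bromide. O9-C2 forms and C2-Br8 breaks.

The forecaster judged the oxide a fairly weak nucleophile. It reasoned that charge spread into the ring and the acetyl group should raise the barrier. It thought the acetyl group was probably twisted, which would partly reduce that effect. The electrophile should work the other way. The forecaster argued that overlap of the vinyl pi system with the forming and breaking bonds should help. It assumed that an unhindered primary carbon and a good leaving group should help as well. The forecaster expected a small, slightly positive free energy correction. It then guessed a single value for the barrier. The forecaster reasoned that a step releasing energy should have a transition state slightly early to central. From that it guessed one length for each of O9-C2 and C2-Br8.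

Now the calculation. For all the energies here, gas-phase free energy (Grimme's treatment of low modes, 298 K, 1 atm) is meant, measured from the two partners' complex, where nothing else is named. The origin of both energies and geometries is a neural network potential, OrbMol v2. The step has a 15.0 kcal/mol barrier. The blind forecast of 15.0 kcal/mol for the barrier came out right to the printed digit. The path was traced from a single starting conformer.

Next comes the question of how far each bond has changed. Bond orders (Wiberg) and charges are from GFN2-xTB. The calculation finds O9-C2 with a bond order of 0.27 in the transition structure and C2-Br8 with a bond order of 0.47. Beside these stands C7-O9 with a bond order of 1.35. On the two reacting molecules, the substrate has given up charge at the saddle point, and the allyl bromide has taken up charge at the transition state. Around C2, the geometry shows an angle O9-C2-Br8 of 162° at the saddle point.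

The lengths of the two changing bonds remain. The reactant carries C2-Br8 of length 1.98 Å at the reactant end; beside it stands a C2-Br8 distance of 2.48 Å at the saddle point. The forecast of 2.33 Å for C2-Br8 lay 0.15 Å too short. The product shows an O9-C2 distance of 1.45 Å at the path's end, set beside O9-C2 of length 2.05 Å at the saddle point. The forecast of 2.02 Å for O9-C2 was 0.03 Å too short. The potential imitates ωB97M-V in def2-TZVPD.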